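In `[Cl:1][C:3][Cl:2].CC(C)([N+](=O)[O-])[C:8]#[CH:5]>>CC(C)([N+](=O)[O-])[C:8]1=[CH:5][C@:3]1([Cl:1])[Cl:2]`, C3 carries two chlorine atoms, C5 is the terminal carbon of a triple bond and holds one hydrogen, and C8, the inner carbon of that triple bond, is joined to a quaternary carbon bearing two methyl groups and a nitro group. Partner A is `[Cl:1][C:3][Cl:2]`, which bears Cl1, Cl2 and C3, and partner B is `[CH:5]#[C:8]C(C)(C)[N+](=O)[O-]`, which bears C5 and C8. The step drawn here, read from left to right, is an addition of a singlet carbene to an alkyne (a cyclopropene forms). Two new bonds must form, C3-C5 and C3-C8, and both of them start from C3. The triple bond C5-C8 is drawn as a double bond in the product. The product holds a three-membered ring.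

What might the substituents do to this addition? The forecaster reasoned that the nitro group pulls density out of the triple bond. The carbene should behave as an electrophile, so a triple bond short of density should raise the barrier. The forecaster expected a pi system held tighter than that of an alkene to slow the addition further. For the shape of the approach, the forecaster expected the carbene to settle toward the terminal carbon C5. The forecaster judged neither alkyne carbon a good place to build positive character. C8 would be the harder carbon to reach beside its quaternary centre. C3-C5 should therefore be the shorter and more advanced bond at the transition state, and C3-C8 should trail it.

Now the calculation. The path runs in one stage, and the saddle point on it has a single imaginary frequency of 231i cm-1. By bond order is meant the Wiberg bond order in the IAO basis, by charge the IAO charge, at B3LYP-D3(BJ)/def2-SVP. What does the structure at the top look like? The optimised geometry has lengths of 2.62 Å for C3-C5 and 2.16 Å for C3-C8 at the transition state. For the bond to the terminal carbon, the forecast of 2.20 Å for C3-C5 is 0.42 Å shorter than the calculated value. The forecast of 2.52 Å for C3-C8 is 0.36 Å longer than the calculated value. The guess that C3-C5 would be shorter than C3-C8 did not hold. The finished ring has a C3-C5 distance of 1.46 Å at the product end of the path and a C3-C8 distance of 1.46 Å. C3-C5 makes up 24% of the stretching of the two forming bonds in the imaginary mode, and C3-C8 makes up 76% of the stretching of the two forming bonds in the imaginary mode.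

How far has each bond come? The saddle point carries a bond order of 0.25 for C3-C5 at the transition state and a bond order of 0.28 for C3-C8. Beside these stand a bond order of 2.59 for C5-C8, a bond order of 1.21 for Cl1-C3 and a bond order of 1.21 for C3-Cl2. C3-C5 has covered 23% of the way to its product bond order, and C3-C8 has covered 27% of the way to its product bond order. On average the two forming bonds stand at 25% of their change in bond order, and this is an early transition state. The blind forecast that C3-C5 would be further along than C3-C8 at the transition state has the numbers leaning against it: they put C3-C8 ahead, though not by enough on every measure for a firm call.

Which partner gives electrons on the way up? Partner B has given up 0.12 e of charge at the transition state, and partner A has taken up 0.12 e of charge at the transition state. On the orbital side, the gap from the HOMO of partner B to the LUMO of partner A at B3LYP-D3(BJ)/def2-SVP, 4.5 eV, is smaller than the gap from the HOMO of partner A to the LUMO of partner B at B3LYP-D3(BJ)/def2-SVP, 5.2 eV.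

How high is the climb to this structure? Energies are given in electronic energy at ωB97M-V/def2-TZVP//B3LYP-D3(BJ)/def2-SVP in the gas phase, unless something else is named, and a barrier is counted from the complex of the two partners. The calculation gives a 7.4 kcal/mol barrier in electronic energy above the complex of the two partners at ωB97M-V/def2-TZVP//B3LYP-D3(BJ)/def2-SVP in the gas phase. The blind forecast of 11.0 kcal/mol for the barrier in electronic energy above the complex of the two partners at ωB97M-V/def2-TZVP//B3LYP-D3(BJ)/def2-SVP in the gas phase lies 3.6 kcal/mol over the calculated value. Where does the step end? The ring closes with a -64.9 kcal/mol reaction energy in electronic energy between the minima at the two ends of the path at ωB97M-V/def2-TZVP//B3LYP-D3(BJ)/def2-SVP in the gas phase.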